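What bonds have to be made and broken in `COc1ccc([S@:1]([CH2:5][CH3:2])=[O:9])cc1>>[CH2:2]=[CH2:5].COc1ccc([S:1][OH:9])cc1`?

One bond has to be made, H2-O9, and two have to be broken, H2-C2 and C5-S1. The step drawn here, read from left to right, is a sulfoxide syn elimination. Start with the left side, a single molecule, `[CH3:2][CH2:5][S@:1](=[O:9])c1ccc(OC)cc1`. Its sulfur, S1, carries three groups as drawn: the oxygen O9 on a double bond, an ethyl group, and a benzene ring with a methoxy group para to the sulfur. S1 is also a stereocentre, with its configuration drawn. The ethyl group is attached through C5, a methylene carbon, and its other end is C2, a methyl carbon, with H2 as one of its three hydrogens. Counting along the chain from O9, the atoms run S1, C5, C2, H2, so the new H2-O9 bond joins the two ends of that chain. The right side holds two molecules. One is ethene, `[CH2:2]=[CH2:5]`, made of C2 and C5 with their hydrogens, and here C2-C5 rises to a double bond. The other is the sulfenic acid `COc1ccc([S:1][OH:9])cc1`, in which S1 is bonded to the ring and to O9 on a single bond, and O9 carries the former H2.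

All energies are electronic energies in the gas phase; a reaction energy is the difference between the separate, relaxed molecules of the two sides; only the level of the energy changes: the geometries are those of B3LYP-D3(BJ)/def2-SVP. The reaction energy of this step is 15.7 kcal/mol at B3LYP-D3(BJ)/def2-SVP, 22.0 kcal/mol at ωB97M-V/def2-TZVP; the shift is +6.3 kcal/mol. Among the 87 steps counted for this class, the median shift is +6.2 kcal/mol, with eight of ten between +4.6 kcal/mol and +7.3 kcal/mol; this step is among those counted and lies inside that span. For a further step in this class, add 6.2 kcal/mol to the value at B3LYP-D3(BJ)/def2-SVP, and the result estimates its reaction energy at ωB97M-V/def2-TZVP, allowing 1.6 kcal/mol, that span's farthest reach from its median; such a margin covers the move from one level to the other and says nothing of the error left at the second. Worked on this step, 15.7 kcal/mol plus 6.2 kcal/mol makes 21.9 kcal/mol, where ωB97M-V/def2-TZVP gives 22.0 kcal/mol, 0.1 kcal/mol away, inside the margin.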